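I write the step down as drawn: `C/[CH:7]=[CH:6]/C(F)(F)F.O=[N+]([O-])c1ccc([C:1](=[O:9])[O:2][OH:4])cc1>>C[C@H:7]1[C@H:6](C(F)(F)F)[O:4]1.O=[N+]([O-])c1ccc([C:1]([OH:9])=[O:2])cc1`. The forecaster reasoned that the oxygen delivered by the peroxy group should be electrophilic. The step drawn here, read from left to right, is an epoxidation of an alkene by a peracid (the Prilezhaev reaction). Partner A is `C/[CH:7]=[CH:6]/C(F)(F)F`, which bears C6 and C7, and partner B is `[O:9]=[C:1]([O:2][OH:4])c1ccc([N+](=O)[O-])cc1`, which bears C1, O2, O4, H4 and O9.

I read the drawn bonds next, and I keep to them. Three bonds form and two break. C7-O4 and C6-O4 form, and O4 closes a ring with C6 and C7. O4-O2 breaks. O4-H4 breaks and H4-O9 forms. C6-C7 and C1-O9 drop to single bonds and O2-C1 rises to a double bond. The methyl group stands on C7. The trifluoromethyl group stands on C6. The nitro group stands on the ring of partner B.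

Now the forecaster's line on the height of the climb. The forecaster reasoned that the methyl group should help a little. The forecaster judged that the trifluoromethyl group should pull electron density strongly out of the double bond. The nitro group should make partner B more electrophilic and should offset part of that pull. The forecaster concluded that the trifluoromethyl group should still dominate, so the barrier should stand clearly above that of a simple alkyl-substituted alkene.

Then its line on the shape of the saddle point. The forecaster reasoned that a deactivated alkene should push the transition state somewhat toward product. O4-O2 should be stretched considerably, and the new carbon-oxygen bonds should still be long. The forecaster thought that the proton transfer should lag behind the heavy-atom motion, so H4 should stay essentially attached to O4. The forecaster concluded that the transition state should be central.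

I turn to the calculation. One convention comes before any energy: unless the sentence names something else, read every energy as electronic energy at PBE0-D3(BJ)/def2-TZVP on geometries from B3LYP-D3(BJ)/def2-SVP in the gas phase and every barrier as measured from the separated molecules. I start with the height. The calculation gives an 18.7 kcal/mol barrier at PBE0-D3(BJ)/def2-TZVP//B3LYP-D3(BJ)/def2-SVP in the gas phase, in electronic energy, above the separated molecules. The blind forecast of 19.5 kcal/mol for the barrier in electronic energy above the separated molecules at PBE0-D3(BJ)/def2-TZVP//B3LYP-D3(BJ)/def2-SVP in the gas phase lies 0.8 kcal/mol over the calculated value and counts as a hit. For the balance of the whole step I set down a -51.4 kcal/mol reaction energy at PBE0-D3(BJ)/def2-TZVP//B3LYP-D3(BJ)/def2-SVP in the gas phase, in electronic energy, between the separate, relaxed molecules of the two sides.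

Next I pin down the saddle point. It has a single imaginary frequency of 449i cm-1. The path has a single stage.

I take the oxygen-oxygen bond now. Partner B enters with O4-O2 at 1.42 Å at the reactant end of the path, and the optimised saddle point has O4-O2 at 1.83 Å at the transition state. The forecast of 1.88 Å for O4-O2 is 0.05 Å longer than the calculated value and counts as a hit.

The hydrogen is my next question. Partner B enters with O4-H4 at 0.99 Å at the reactant end of the path, and the saddle point has O4-H4 at 1.02 Å at the transition state. The forecast of 1.02 Å for O4-H4 is exactly the calculated value and counts as a hit. The other end of the hydrogen's journey stands here too: O4-H4 at the transition state, 1.02 Å, is shorter than H4-O9, 1.58 Å.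

The two alkene carbons come next. C6-O4 at the transition state, 2.02 Å, is shorter than C7-O4, 2.07 Å. The finished ring has C7-O4 at 1.44 Å at the product end of the path and C6-O4 at 1.42 Å.

Lengths alone leave me short, and I want two more measures: by bond order is meant the Wiberg bond order in the IAO basis, by charge the IAO charge, at B3LYP-D3(BJ)/def2-SVP. Which way does the charge run? The gap from the HOMO of partner B to the LUMO of partner A at B3LYP-D3(BJ)/def2-SVP, 7.5 eV, is larger than the gap from the HOMO of partner A to the LUMO of partner B at B3LYP-D3(BJ)/def2-SVP, 4.6 eV. Partner A has given up 0.32 e of charge at the transition state, and partner B has taken up 0.32 e of charge at the transition state. I check the oxygen that stays with the acid: it starts with -0.15 e on O2 at the reactant end of the path and stands at -0.34 e on O2 at the transition state.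

Now the bonds one by one. The bond order of C7-O4 at the transition state, 0.29, and that of C6-O4, 0.33, are about the same. The bond order of O4-H4 at the transition state, 0.69, is larger than that of O4-O2, 0.52. How far has each come? C6-O4 has covered 35% of the way to its product bond order at the transition state, and C7-O4 has covered 32% of the way to its product bond order. On the oxygen side, O4-O2 has covered 47% of the way to its product bond order. For the hydrogen, O4-H4 has covered 13% of the way to its product bond order, and H4-O9 has covered 17% of the way to its product bond order. The several forming and breaking bonds have made 29% of their change in bond order on average. The blind forecast that the transition state would be central does not hold: the saddle point is early.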